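Notes on this step, for my own later use. Groups on the reacting atoms, straight off the drawing `C[BH-:5](C)[O+:4]=[CH:2]C1CC1>>C[B:5](C)[O:4][CH2:2]C1CC1`: B5 carries two methyl groups and H5, O4 joins B5 to C2, and C2 carries one hydrogen of its own and a cyclopropyl group. The left-hand species has a formal negative charge on B5 and a formal positive charge on O4, and C2-O4 is drawn as a double bond. Its boron part is dimethylborane and its carbonyl part is cyclopropanecarbaldehyde. The step drawn here, read from left to right, is a hydride shift from boron to carbon in the Lewis adduct of a borane and a carbonyl compound.

Now the bonds, one at a time. H5-C2 forms. That is the one new bond in the drawing. B5-H5 breaks, and B5 is left with no hydrogen on it. So one bond forms and one breaks, and H5 stays within the molecule: one species on the left, one species on the right. C2-O4 drops to a single bond. B5-O4 is drawn as a single bond on both sides.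

Next, a count of neighbours, atom by atom. B5 has four on the left: two methyl carbons, H5 and O4. On the right it has three: the same two methyl carbons and O4. C2 has three on the left: O4, its own hydrogen and a ring carbon. On the right it has four: O4, its own hydrogen, H5 and the same ring carbon, which makes C2 a methylene carbon between O4 and the ring. O4 has B5 and C2 as neighbours on both sides. The formal charges on B5 and O4 are gone on the right, and the product is drawn neutral.

The groups that stay put: both methyl groups remain on B5, and the cyclopropyl group remains on C2. That group is a ring of three carbons, drawn the same on both sides, and none of its bonds is among those that change. The right-hand species is therefore a dimethylboron unit bound through O4 to a cyclopropylmethyl group.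

Energies are electronic, at B3LYP-D3(BJ)/def2-SVP in the gas phase, counted from the minimum at the reactant end of the path; how far a bond has come means the share made of its change in Wiberg bond order between the path's two ends. This step's barrier is 13.6 kcal/mol and its reaction energy -40.1 kcal/mol. The saddle point has H5-C2 at 1.93 Å (bond order 0.11) and B5-H5 at 1.26 Å (bond order 0.78). 14%: so far, on the mean, the two forming and breaking bonds have come at the saddle point; over 180 steps of the class, computed alike, the median is 11%, and the middle eight tenths run from 4% to 14%: this step lies at the upper edge of that span, within a point of its end. Up to a reaction energy of -37.6 kcal/mol, their median, these steps make up the more downhill half, with saddle points at a median of 12%; the other half at 9%: 3 points apart, the more downhill half the further along, but step by step the tie is weak (a correlation of -0.23 between reaction energy and progress; short of -0.50): in this class the two halves do not part clearly; this step is of the more downhill half. Beside two other classes computed alike, from the most downhill on, each with its median reaction energy and the median of how far the bonds have come at its saddle points: this step's class, 180 steps: -37.6 kcal/mol, 11%; a transfer of two hydrogens from formic acid to an imine, drawn as one step, 75 steps: -19.4 kcal/mol, 50%; a ring opening of an aziridine to an azomethine ylide, 51 steps: -1.2 kcal/mol, 58%. A next step of this step's class has 7 points to allow for around the class's median: eight of ten or more of its steps keep within that. At the more reliable ωB97M-V/def2-TZVP the median reaction energy for the ring opening of an aziridine to an azomethine ylide would be about +7 kcal/mol in place of -1.2 kcal/mol, so over half of the steps counted for it are uphill, not downhill.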